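`C[Si](C)(C)[N:3]=[N+:2]=[N-:6].C/[CH:8]=[CH:4]/C=O>>C[Si](C)(C)[N:3]1[N:2]=[N:6][C@@H:8](C)[C@@H:4]1C=O`

`C[N:3]=[N+:2]=[N-:6].C/[CH:8]=[CH:4]/C=O>>C[N:3]1[N:2]=[N:6][C@H:8](C)[C@H:4]1C=O`

Taken from left to right as drawn, the one reaction is a 1,3-dipolar cycloaddition of an azide to an alkene and so is the other.

One group is all that separates the two drawings: the trimethylsilyl member carries a trimethylsilyl group on N3 of the azide, and the methyl member carries a methyl group on that nitrogen. The left-hand side of each reaction holds two separate molecules. One is the azide, a chain of three nitrogens, N3, N2 and N6, with a plus charge drawn on N2 and a minus charge on N6. The other is the same in both members: a trans alkene with the double bond C4-C8, a methyl group on C8 and an aldehyde group on C4. The right-hand side holds one molecule, built on a five-membered ring of N3, N2, N6, C8 and C4. Two bonds form in both members: N3-C4 and N6-C8. C4-C8 drops to a single bond, N3-N2 drops to a single bond, and the charges on N2 and N6 are gone. On the left-hand side the changed group is bonded directly to N3, one of the atoms whose bonds change. On the right-hand side it stands on that same N3, now a ring atom.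

The reaction energies compared are electronic ones, for the gas phase; structures are not part of the comparison: reactants and products are those optimised at B3LYP-D3(BJ)/def2-SVP for both levels; one definition serves both members: right-hand side less left-hand side, taken between the separate, relaxed molecules of the two sides; lower means further towards the negative; at 1.0 kcal/mol or less apart, two reaction energies are too close to call.

For the reaction energy at B3LYP-D3(BJ)/def2-SVP the calculation returns -17.2 kcal/mol for the trimethylsilyl member and -24.1 kcal/mol for the methyl member: the methyl member is lower in reaction energy by 6.9 kcal/mol.

Taken at B3LYP-D3(BJ)/def2-TZVP, the reaction energy is -10.4 kcal/mol in the trimethylsilyl member's case and -17.8 kcal/mol in the methyl member's: the methyl member is lower in reaction energy by 7.4 kcal/mol.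

The methyl member's reaction energy less the trimethylsilyl member's equals the energy of an exchange on paper, in which the methyl member's reaction runs forwards and the trimethylsilyl member's backwards.

Between B3LYP-D3(BJ)/def2-SVP and B3LYP-D3(BJ)/def2-TZVP the shifts in reaction energy are +6.8 kcal/mol for the trimethylsilyl member, +6.3 kcal/mol for the methyl member; the difference between the two changes by 0.5 kcal/mol, from -6.9 kcal/mol to -7.4 kcal/mol.

Within the class (490 counted pairs from 505 reactions), the median shift of a reaction energy is 6.8 kcal/mol in size, the median change of a difference 0.4 kcal/mol; eight in ten differences change by 0.9 kcal/mol or less; 350 pairs can be ranked at B3LYP-D3(BJ)/def2-SVP, and at B3LYP-D3(BJ)/def2-TZVP the ranking is unchanged in 299, reversed in 1 and lost, as too close, in 50; this pair is part of that count.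

Given a further pair from this class, the difference at B3LYP-D3(BJ)/def2-SVP serves as the estimate at B3LYP-D3(BJ)/def2-TZVP, to within 0.9 kcal/mol eight times out of ten; the lower member stays the lower in 299 of 350 pairs that can be ranked; one reaction energy alone shifts by 6.8 kcal/mol in the median, at least double the 0.4 kcal/mol of a difference; agreement between the two settings is counted; the accuracy of either level is a separate matter.

Held against that rule, this pair's difference changes by 0.5 kcal/mol, within the rule's 0.9 kcal/mol; and the methyl member keeps the lower reaction energy from B3LYP-D3(BJ)/def2-SVP to B3LYP-D3(BJ)/def2-TZVP.

How often such an estimate holds was counted on some computed cases of the class; for further cases it may hold less often.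

B3LYP-D3(BJ)/def2-TZVP puts the reaction energies too high: on the same geometries ωB97M-V/def2-TZVP gives -20.7 kcal/mol for the trimethylsilyl member and -28.2 kcal/mol for the methyl member.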